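Pair to keep straight: `[N-:1]=[N+:9]=[N:2][c:6]1[n:4]cccc1F`, the fluoro member, and `CCc1ccc[n:4][c:6]1[N:2]=[N+:9]=[N-:1]`, the ethyl member. Both are pyridines with an azide on C6, and C6 is the ring carbon bonded to ring nitrogen N4. The azide chain runs from C6 through N2 and the central N9 out to the terminal N1. The one change sits on the other ring neighbour of C6, which carries either the fluoro group or the ethyl group. That group stands next to C6, a reacting atom, and on no atom that gains or loses a bond. N4-N1 forms, and the azide end is tied back onto the pyridine nitrogen. Drawn as a whole, the fluoro step is `Fc1ccc[n:4][c:6]1[N:2]=[N+:9]=[N-:1]>>Fc1ccc[n:4]2[n:1][n:9][n:2][c:6]12`, and the ethyl step differs only in the group. The products, `Fc1cccn2nnnc12` and `CCc1cccn2nnnc12`, each carry a five-membered ring fused to the pyridine.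

The forecaster pictured N4 attacking N1 through its lone pair. It assumed that charge would flow from N4 into the azide chain. The forecaster reasoned that the closure should depend on how much electron density N4 could spare. The forecaster assumed that either group would act on N4 by induction alone from its ring position. The ethyl group should make N4 a little more nucleophilic, while the fluoro group should drain density from N4. The forecaster concluded that the ethyl member would close with the lower barrier, and that the gap would be no more than induction from that position should give.

Barriers are counted from the reactant at its lowest located minimum; unless something else is named they are given in electronic energy, in the gas phase, at ωB97M-V/def2-TZVP//B3LYP-D3(BJ)/def2-SVP. The blind forecast that the ethyl member would have the lower barrier holds: the barrier in electronic energy above the reactant at its lowest located minimum at ωB97M-V/def2-TZVP//B3LYP-D3(BJ)/def2-SVP in the gas phase for the ethyl member, 19.3 kcal/mol, is lower than that for the fluoro member, 20.4 kcal/mol. As for the size of the gap, the blind forecast of 1.5 kcal/mol for the gap by which the ethyl member would lie below the other, both barriers taken in electronic energy above the reactant at its lowest located minimum at ωB97M-V/def2-TZVP//B3LYP-D3(BJ)/def2-SVP in the gas phase, came out 0.4 kcal/mol too large, which counts as a hit. Set side by side, the barrier in electronic energy above the reactant at its lowest located minimum at ωB97M-V/def2-TZVP//B3LYP-D3(BJ)/def2-SVP in the gas phase of the fluoro member lies 1.1 kcal/mol above that of the ethyl member.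

Now each transition state. By bond order is meant the Wiberg bond order in the IAO basis, at B3LYP-D3(BJ)/def2-SVP. The bond to ask about is N4-N1, the one new bond as drawn. The share of its change in bond order that N4-N1 has made at the transition state of the ethyl member, 35%, and that at the transition state of the fluoro member, 38%, are about the same. On position along the path, the transition state is early in both members.

Then where the step ends, at the fused products: the reaction energy in electronic energy between the separate, relaxed molecules of the two sides at ωB97M-V/def2-TZVP//B3LYP-D3(BJ)/def2-SVP in the gas phase for the fluoro member, -3.5 kcal/mol, is higher than that for the ethyl member, -6.1 kcal/mol.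

Last comes the pair of barriers at the geometry's own level: the barrier in electronic energy above the reactant at its lowest located minimum at B3LYP-D3(BJ)/def2-SVP in the gas phase for the fluoro member, 21.1 kcal/mol, is higher than that for the ethyl member, 19.5 kcal/mol.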